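`C[C@H:3]([C:2](CC#N)=[O:5])[Si:1](C)(C)C`

Take the bonds Si1-O5 and Si1-C3, and find their atoms in the reaction on the board: `C[C@H:3]([C:2](CC#N)=[O:5])[Si:1](C)(C)C>>C/[CH:3]=[C:2](/CC#N)[O:5][Si:1](C)(C)C`. The step drawn here, read from left to right, is a 1,3-shift of a silyl group from carbon to oxygen.

What do you have on the left? The reactant `C[C@H:3]([C:2](=[O:5])CC#N)[Si:1](C)(C)C` is a ketone. Its carbonyl carbon is C2, its carbonyl oxygen is O5, and C2 has two carbon neighbours: C3 on one side, and on the other a methylene group that carries the cyano group. Now look at C3. It holds four different things: a hydrogen, a methyl group, C2 and the silicon atom Si1, so it is a stereocentre as drawn. Si1 is the centre of a trimethylsilyl group, and its fourth bond goes to C3.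

What do you have on the right? The product `C/[CH:3]=[C:2](/CC#N)[O:5][Si:1](C)(C)C` is a silyl enol ether. The same trimethylsilyl group now hangs on O5, and O5 links it to C2. C3 still has its methyl group and its hydrogen, and it now stands in a carbon-carbon double bond to C2, so the stereocentre is gone. C2 keeps the methylene group with the cyano group.

Which bonds change, then? Si1-O5 forms. Si1-C3 breaks. C3-C2 rises to a double bond. C2-O5 drops to a single bond. So one bond is made, one is lost, and two more change order between atoms that were already joined. How many atoms take part? Four: Si1, C3, C2 and O5. The three methyl groups on silicon travel along with Si1 and none of their bonds changes; the same goes for the methyl group on C3, and for the methylene and cyano groups on C2.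

So here is the question for this step. Where on the path between these two structures does the saddle point lie, as silicon goes from C3 to O5? How far have Si1-O5 and Si1-C3 come there?

Energies are electronic, at B3LYP-D3(BJ)/def2-SVP in the gas phase, counted from the minimum at the reactant end of the path; how far a bond has come means the share made of its change in Wiberg bond order between the path's two ends. 39.2 kcal/mol up to the saddle point, -9.4 kcal/mol from end to end of the path. The saddle point has Si1-O5 at 2.07 Å (bond order 0.31) and Si1-C3 at 2.35 Å (bond order 0.31). The 136 steps of its class, computed alike, have a median of 54% for how far the two forming and breaking bonds have come at the saddle point, and eight of ten lie between 52% and 55%; here it is 50% on the mean: this step lies under the lower end of that span. Cut in two at their median reaction energy, -7.9 kcal/mol, these steps stand so: the more downhill half has its saddle points at a median of 53%, the other half at 54%: within a point of each other: in this class the two halves do not part; this step is of the more downhill half. Taken class by class, 154 classes computed alike: the classes' saddle points lie at a median of 26% in the third with the most downhill median reaction energies (-108.0 kcal/mol to -35.0 kcal/mol), 39% in the middle third, 51% in the third at the uphill end (-10.0 kcal/mol to +38.3 kcal/mol); this step's class, at -7.9 kcal/mol, belongs to the last third; for related steps textbooks know this direction, the more downhill the earlier the saddle point, as the Hammond postulate. In this step's class the bonds have come within 2 points of the class's median in eight of ten or more of the steps: so much to allow for on a next step of the class.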